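Bonds to account for in `CC(=O)[N-:1][N+:7](C)=[CH2:8].CCO[C:2]#[CH:3]>>CCO[C:2]1=[CH:3][CH2:8][N:7](C)[N:1]1C(C)=O`: C8-C3 forms, N1-C2 forms, C8-N7 drops to a single bond, and the triple bond C3-C2 ends up as a double bond. No pair of atoms bonded on the left side ends up unbonded on the right. The step drawn here, read from left to right, is a 1,3-dipolar cycloaddition of an azomethine imine to an alkyne. The azomethine imine is `CC(=O)[N-:1][N+:7](C)=[CH2:8]`. N1 carries the formal negative charge and an acetyl group; N7 carries the formal positive charge and a methyl group, and its double bond goes to C8, a methylene carbon. The alkyne is `CCO[C:2]#[CH:3]`. C2 carries the ethoxy group through oxygen, and C3 is the terminal carbon with one hydrogen. The product is `CCO[C:2]1=[CH:3][CH2:8][N:7](C)[N:1]1C(C)=O`, a single neutral molecule with a five-membered ring. Note the orientation: the ethoxy-bearing carbon C2 is the one bonded to the acetyl-bearing N1, and the hydrogen-bearing carbon C3 is the one bonded to the methylene carbon C8. The formal charges on N1 and N7 are absent from the product, where N7 is a neutral ring nitrogen with three single bonds.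

By reaction energy is meant the difference between the separate, relaxed molecules of the two sides; only the level of the energy changes: the geometries are those of B3LYP-D3(BJ)/def2-SVP; all energies are electronic energies in the gas phase. At B3LYP/def2-SVP this step's reaction energy is -62.6 kcal/mol; at B3LYP-D3(BJ)/def2-SVP it is -70.5 kcal/mol: the reaction energy shifts by -7.9 kcal/mol. Among the 137 steps counted for this class, the shift has a median of -7.9 kcal/mol, eight of ten from -9.4 kcal/mol to -6.8 kcal/mol; this step, one of those counted, lies inside that span. Given a further step of the class, its reaction energy at B3LYP/def2-SVP less 7.9 kcal/mol stands for the one at B3LYP-D3(BJ)/def2-SVP, allowing 1.5 kcal/mol (how far the span above reaches from its median); it is the shift's spread that the margin measures: how near either level comes to the true value is another matter. On this step -62.6 kcal/mol less 7.9 kcal/mol gives -70.5 kcal/mol, which is the value computed at B3LYP-D3(BJ)/def2-SVP to the tenth.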